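Let us put the step on the board and read it through: `CC[N+:2](=[CH2:9])[O-:7].CCC/[CH:3]=[CH:5]/C>>CCC[C@@H:3]1[CH2:9][N:2](CC)[O:7][C@H:5]1C`. The forecaster judged the two molecules a poorly matched pair on sight. The step drawn here, read from left to right, is a 1,3-dipolar cycloaddition of a nitrone to an alkene. Partner A is `[CH2:9]=[N+:2]([O-:7])CC`, which bears N2, O7 and C9, and partner B is `C/[CH:5]=[CH:3]/CCC`, which bears C3 and C5.

We can read the rest off the drawing. In partner A the methylene carbon C9 is double-bonded to N2, which carries the positive charge and an ethyl group, and N2 is joined to the negatively charged O7. In partner B the double bond runs between C3 and C5, with a propyl group on C3 and a methyl group on C5. Two bonds form, C9-C3 and O7-C5, and C9-N2 and C3-C5 each drop to a single bond. The ring that closes has five atoms: C3, C9, N2, O7 and C5.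

The forecaster reasoned that nothing in either molecule would lower the frontier-orbital gap. It expected no help from any conjugating or polarizing group, and it reasoned that an internal alkene should push the barrier up somewhat. The forecaster argued that the two alkene carbons should feel alkyl groups of similar donor strength. It expected C9-C3 from the unsubstituted methylene carbon to be slightly shorter than O7-C5. The forecaster concluded that the transition state would be central on the path.

Now to the calculation, and to the geometry of the saddle point. The optimised structure has C9-C3 at 2.18 Å at the transition state. The forecast of 2.18 Å for C9-C3 proved exactly right, which counts as a hit. The oxygen end of the ring closure comes out with O7-C5 at 2.16 Å. The forecast of 2.24 Å for O7-C5 proved 0.08 Å too long, which counts as a hit. For scale, the closed ring has C9-C3 at 1.54 Å at the product end of the path and O7-C5 at 1.45 Å.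

Next we look at the frontier orbitals of the two partners. Partner A offers the HOMO of partner A at -6.0 eV at B3LYP-D3(BJ)/def2-SVP and the LUMO of partner A at -0.6 eV at B3LYP-D3(BJ)/def2-SVP. Partner B offers the HOMO of partner B at -6.6 eV at B3LYP-D3(BJ)/def2-SVP and the LUMO of partner B at 0.6 eV at B3LYP-D3(BJ)/def2-SVP. Across the pair, the gap from the HOMO of partner A to the LUMO of partner B at B3LYP-D3(BJ)/def2-SVP, 6.6 eV, is larger than the gap from the HOMO of partner B to the LUMO of partner A at B3LYP-D3(BJ)/def2-SVP, 6.0 eV.

What does the step cost, and what does it return? Unless something else is named, an energy here is an electronic energy with zero-point energy at ωB97M-V/def2-TZVP on geometries from B3LYP-D3(BJ)/def2-SVP in the gas phase and a barrier is counted from the complex of the two partners. This step's numbers are for its endo transition state, which lies above the exo one. The step as a whole comes with a reaction energy of -26.4 kcal/mol between the minima at the two ends of the path, in electronic energy with zero-point energy at ωB97M-V/def2-TZVP//B3LYP-D3(BJ)/def2-SVP in the gas phase. For the climb, we split the energy between the partners and their contact. The 16.0 kcal/mol of electronic energy to distort partner A, the 10.2 kcal/mol of electronic energy to distort partner B and the electronic interaction energy of -15.4 kcal/mol between them add up to the barrier of 10.8 kcal/mol in electronic energy above the separated molecules at B3LYP-D3(BJ)/def2-SVP in the gas phase. The calculation arrives at a barrier that comes to 20.4 kcal/mol above the complex of the two partners, in electronic energy with zero-point energy at ωB97M-V/def2-TZVP//B3LYP-D3(BJ)/def2-SVP in the gas phase. The blind forecast of 19.0 kcal/mol for the barrier in electronic energy with zero-point energy above the complex of the two partners at ωB97M-V/def2-TZVP//B3LYP-D3(BJ)/def2-SVP in the gas phase proved 1.4 kcal/mol too low, which counts as a hit.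

One more convention before the last question: charges are IAO charges and bond orders are Wiberg bond orders in the IAO basis, at B3LYP-D3(BJ)/def2-SVP. For the methylene carbon we pass from a charge of -0.28 e on C9 at the reactant end of the path to a charge of -0.19 e on C9 at the transition state. For the oxygen we pass from a charge of -0.51 e on O7 at the reactant end of the path to a charge of -0.45 e on O7 at the transition state. For the propyl-bearing carbon we pass from a charge of -0.16 e on C3 at the reactant end of the path to a charge of -0.17 e on C3 at the transition state. For the methyl-bearing carbon we pass from a charge of -0.12 e on C5 at the reactant end of the path to a charge of -0.06 e on C5 at the transition state.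

Now, how far have the bonds come? The two new contacts carry a bond order of 0.39 for C9-C3 and a bond order of 0.32 for O7-C5. The bonds present in the partners carry a bond order of 1.37 for C9-N2, a bond order of 1.51 for C3-C5 and a bond order of 1.22 for N2-O7. C9-C3 stands at 40% of its change in bond order, and O7-C5 stands at 35% of its change in bond order. The two forming bonds have made 37% of their change in bond order on average. The blind forecast that the transition state would be central does not hold: the transition state is early.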